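Note to self, reactant end of the path, where no bond has started to change yet: one open chain carrying an acetamido group, and the whole step written out as `CC(=O)N/[CH:3]=[CH:8]/[CH:9]=[CH:2]\[CH:6]=[CH2:4]>>CC(=O)N[C@H:3]1[CH2:4][CH:6]=[CH:2][CH:9]=[CH:8]1`. As drawn, from left to right, this step is a 6 pi electrocyclic ring closure.

Start with the chain as drawn. Six carbons run in a row: C3, C8, C9, C2, C6, C4. Double bonds stand at C8-C3, C2-C9 and C4-C6, with single bonds at C9-C8 and C6-C2 between them. The central double bond, C2-C9, is drawn cis, with C8 and C6 on the same side of it. C8-C3 is drawn trans, with the amide nitrogen and C9 on opposite sides.

Now what sits on the reacting atoms. C3 carries one hydrogen and the amide nitrogen of the acetamido group. That nitrogen carries a hydrogen and the acetyl group, so a carbonyl carbon with its methyl group stands one atom out from C3. C4 is a bare methylene end: two hydrogens, no substituent. C8, C9, C2 and C6 each carry one hydrogen and nothing else. So the chain is substituted at one terminus alone.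

The two ends of the chain are C3 and C4, and joining them closes a ring. C4-C3 forms, and it is the one new bond of the step. Nothing breaks. The other changes run along the chain: C4-C6 drops to a single bond, C6-C2 rises to a double bond, C2-C9 drops to a single bond, C9-C8 rises to a double bond, and C8-C3 drops to a single bond. No hydrogen moves, and the amide group itself changes no bond.

The product is `CC(=O)N[C@@H:3]1[CH:8]=[CH:9][CH:2]=[CH:6][CH2:4]1`, a ring of six carbons. Its two double bonds are C6-C2 and C9-C8, joined through C2-C9. C4 is now a ring methylene between C3 and C6. C3 is now a ring carbon with four different neighbours: hydrogen, the amide nitrogen, C4 and C8. The product is drawn with one configuration at that centre, and the acetamido group still sits on C3.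

Energies are electronic, at B3LYP-D3(BJ)/def2-SVP in the gas phase, counted from the minimum at the reactant end of the path; how far a bond has come means the share made of its change in Wiberg bond order between the path's two ends. 17.9 kcal/mol up to the saddle point, -19.7 kcal/mol from end to end of the path. At the saddle point C4-C3 measures 2.27 Å (bond order 0.39). The forming bond has come 37% of its way at the saddle point; the 174 steps of its class computed alike show a median of 40%, eight of ten between 37% and 41%: this step lies at the lower edge of that span, within a point of its end. Halved at the median of their reaction energies, -22.7 kcal/mol, these steps show a median of 41% at the saddle points of the more downhill half and of 39% in the other half: 2 points apart, the more downhill half the further along, but step by step the tie is weak (a correlation of -0.45 between reaction energy and progress; short of -0.50): in this class the two halves do not part clearly; this step is of the less downhill half. Its class beside two others computed alike, in the order of their median reaction energies; each gives that median and the median of how far the bonds have come at the saddle points: a 1,3-dipolar cycloaddition of a nitrile imine to an alkene, 273 steps: -56.0 kcal/mol, 23%; this step's class, 174 steps: -22.7 kcal/mol, 40%; a loss of dihydrogen from a five-membered ring (a 1,4-elimination across the ring), 128 steps: +10.1 kcal/mol, 47%. A next step of this step's class has 3 points to allow for around the class's median: eight of ten or more of its steps keep within that.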